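`CC(=O)[C:3]#[N+:1][O-:9].C[C@H](Br)[CH:5]=[O:6]`

An acetyl group sits on C3, the carbon end of the nitrile oxide, and a carbon bearing bromine, a methyl group and a hydrogen sits next to C5, the aldehyde carbon: `CC(=O)[C:3]#[N+:1][O-:9].C[C@H](Br)[CH:5]=[O:6]>>CC(=O)[C:3]1=[N:1][O:9][C@H:5]([C@H](C)Br)[O:6]1`.

The step drawn here, read from left to right, is a 1,3-dipolar cycloaddition of a nitrile oxide to a carbonyl group.

In the nitrile oxide, C3 is triple-bonded to N1, which carries the formal positive charge, and N1 is singly bonded to O9, which carries the formal negative charge. The aldehyde brings its carbon-oxygen double bond, with O6 on C5. Two bonds form: C3-O6 joins the carbon end of the nitrile oxide to the aldehyde oxygen, and O9-C5 joins the nitrile oxide oxygen to the aldehyde carbon. O6-C5 drops to a single bond. C3-N1, a triple bond on the left, is a double bond on the right. The product is a five-membered ring holding C3, N1, O9, C5 and O6, with no formal charge on N1 or O9. C3 bears the acetyl group, and C5, now a stereocentre, bears a hydrogen and the bromine-bearing carbon.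

Counted from the separated molecules: electronic energies, gas phase, geometries from B3LYP-D3(BJ)/def2-SVP throughout. This step's barrier reads 13.2 kcal/mol at B3LYP/def2-SVP and 7.1 kcal/mol at B3LYP-D3(BJ)/def2-SVP, a move by -6.1 kcal/mol. Among the 69 steps of its class computed alike the median move is -5.5 kcal/mol; between -6.5 kcal/mol and -4.8 kcal/mol lie eight of ten: this step lies inside that span. The barrier at B3LYP-D3(BJ)/def2-SVP of a next step computed alike is estimated by its barrier at B3LYP/def2-SVP with the class's median added, give or take 1.0 kcal/mol: it held in eight of ten or more of these steps. If nothing is added, this step's barrier at B3LYP/def2-SVP is 6.1 kcal/mol off the one at B3LYP-D3(BJ)/def2-SVP; adding the median gives 7.7 kcal/mol and leaves 0.6 kcal/mol: within the allowance. This step belongs to the 69 steps counted.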